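The forecaster could see the two drawn structures, the list of bonds that change, and the method to be applied; it could see no computed energy, length or bond order. The reactant is `C/[CH:7]=[C:9](\O)[N:3](C)[C:2](N)=O` and the product is `C[CH:7]([C:2](N)=O)/[C:9](O)=[N:3]/C`. In the reactant the carbamoyl carbon C2 is bonded to N3, and N3 is bonded to C9, which carries the hydroxyl group and is doubly bonded to C7. In the product C2 stands on C7. N3-C2 breaks, C2-C7 forms, C9-C7 drops to a single bond and N3-C9 rises to a double bond. The reacting atoms C2, N3, C9 and C7 form a ring of four atoms at the transition state.

From these structures the forecaster pictured C2 bridging the two ends of the three-atom unit made of N3, C9 and C7. It reasoned that C2 would have to be partly bonded to both ends over a short span, and that overlap in so small a ring should be poor. The forecaster thought that the carbonyl oxygen and the amino group on C2 could ease the shift, and that the nitrogen should make C7 nucleophilic. It expected the loss of amide conjugation at N3 to add to the cost, and it guessed the barrier from these considerations. For the geometry, the forecaster argued that an enamine carbon would attack a carbonyl carbon from a distance, so the new carbon-carbon contact should still be long. The breaking bond to nitrogen was expected to be stretched but not yet broken. The forecaster judged that two partial bonds of like extension should place the saddle point midway along the path.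

Turning to the optimised saddle point, which has a single imaginary frequency of 460i cm-1, the geometry comes before the energy. The forming bond appears as C2-C7 at 1.96 Å at the transition state, against C2-C7 at 1.54 Å at the product end of the path. On this distance, the blind forecast of 2.05 Å for C2-C7 at the transition state came out 0.09 Å too long, which counts as a hit. The bond to nitrogen is found with N3-C2 at 1.40 Å at the reactant end of the path and N3-C2 at 1.59 Å at the transition state. The forecast of 1.90 Å for N3-C2 came out 0.31 Å too long.

How far the bonding itself has changed requires a definition: charges are IAO charges and bond orders are Wiberg bond orders in the IAO basis, at B3LYP-D3(BJ)/def2-SVP. On that scale C2-C7 stands at 54% of its change in bond order at the transition state, and N3-C2 stands at 35% of its change in bond order. In the calculation, the two forming and breaking bonds have made 44% of their change in bond order on average. As to the position of the saddle point along the path, the blind forecast that the transition state would be central holds: the transition state is central.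

The energy remains. For what follows, the level is M06-2X/def2-TZVP//B3LYP-D3(BJ)/def2-SVP in the gas phase and the energies are given in electronic energy, unless something else is named; a barrier is counted from the minimum at the reactant end of the path. The two minima are separated by a -4.3 kcal/mol reaction energy in electronic energy between the minima at the two ends of the path at M06-2X/def2-TZVP//B3LYP-D3(BJ)/def2-SVP in the gas phase. The migration through the ring of four atoms has a barrier of 53.7 kcal/mol in electronic energy above the minimum at the reactant end of the path at M06-2X/def2-TZVP//B3LYP-D3(BJ)/def2-SVP in the gas phase. Regarding this height, the blind forecast of 38.0 kcal/mol for the barrier in electronic energy above the minimum at the reactant end of the path at M06-2X/def2-TZVP//B3LYP-D3(BJ)/def2-SVP in the gas phase came out 15.7 kcal/mol too low.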